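The ring of reacting atoms at the transition state of the reaction `C/[C:9](C1CC1)=[S+:5]\[O-:4].COC(=O)[CH:2]=[CH2:7]>>COC(=O)[C@@H:2]1[O:4][S:5][C@@:9](C)(C2CC2)[CH2:7]1` has five members: C9, S5 and O4 from one partner, C7 and C2 from the other. The partner `C/[C:9](=[S+:5]\[O-:4])C1CC1` supplies a chain of three atoms. C9 carries a methyl group and a cyclopropyl group and is doubly bonded to S5; S5 bears O4, with a formal positive charge on S5 and a formal negative charge on O4. As drawn, O4 stands cis to the methyl group across that double bond. The partner `[CH2:7]=[CH:2]C(=O)OC` is methyl acrylate: C2 bears the ester group and is doubly bonded to C7, a terminal methylene end. The ends of the chain are C9 and O4, and the ends of the alkene unit are C2 and C7, so two ways of closing a ring are open: C9 to C7 with O4 to C2, or C9 to C2 with O4 to C7. The product `COC(=O)[C@H:2]1[CH2:7][C@:9](C)(C2CC2)[S:5][O:4]1` carries the former pairing. C9-C7 is a new bond and O4-C2 is a new bond, both made in the same step, while C9-S5 drops to a single bond and C7-C2 drops to a single bond. Read around the product, the saturated five-membered ring runs O4, S5, C9, C7, C2 and back to O4, with the sulfur and the oxygen adjacent. C9 now carries the methyl group, the cyclopropyl group, S5 and C7, and C2 carries the ester group, O4, C7 and a hydrogen, so both are stereocentres in the drawn product. Neither S5 nor O4 bears a formal charge there. The transition state of this step is exo, with the ester carbonyl group s-cis to the reacting C7-C2 double bond. How high does it stand above the complex of the two partners?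

Energies are electronic, at B3LYP-D3(BJ)/def2-SVP; the barrier is counted from the complex of the two partners; each number in a solvent rests on single points at the gas-phase geometries and is set against the gas phase; 0.5 kcal/mol or less counts as about the same. The calculation finds a barrier of 20.8 kcal/mol in the gas phase. In acetonitrile the conductor-like model lowers the barrier by 0.3 kcal/mol and SMD lowers it by 0.9 kcal/mol: the first counts as about the same as in the gas phase. In toluene the conductor-like model lowers the barrier by 0.2 kcal/mol and SMD lowers it by 0.7 kcal/mol: the first counts as about the same as in the gas phase. In the conductor-like model the barrier comes out about the same in acetonitrile and in toluene: 0.1 kcal/mol apart. By charge is meant the IAO charge. The labelled atoms are C9, S5 and O4 of the one partner and C2 and C7 of the other as drawn; at them C9-C7 and O4-C2 form, C9-S5 and C7-C2 drop to single bonds, and S5-O4 is a single bond as drawn on both sides. Signs aside, the labelled atoms bear 0.42 e less charge at the transition state than at the reactant end of the path. In every 100 steps computed alike whose labelled atoms bear over 0.10 e less charge, signs aside, at the transition state, acetonitrile in the conductor-like model lowers the barrier in 31, raises it in 34 and leaves it about the same in 35: this step belongs to the 35 with about the same barrier; in SMD acetonitrile lowers this step's barrier. A basis as small as def2-SVP describes oxidised sulfur poorly. This step's gas-phase barrier is better taken from ωB97M-V/def2-TZVP, which on the same geometries gives 28.5 kcal/mol.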